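Start from the groups at the reacting atoms in `CO[B:6](OC)[C@H:1]1[CH:7]=[CH:5][CH:4]=[C:3]1C(F)F>>CO[B:6](OC)[C@@:3]1(C(F)F)[CH:1]=[CH:7][CH:5]=[CH:4]1`: boron B6 carries two methoxy groups and sits on C1, which also bears a hydrogen, and C3, the ring neighbour of C1, carries a difluoromethyl group. The step drawn here, read from left to right, is a [1,5]-sigmatropic shift of a boryl group around a cyclopentadiene ring. The reactant is a five-membered carbon ring of C1, C7, C5, C4 and C3. C1 is its one saturated ring carbon, and the ring double bonds are C3-C4 and C5-C7. C7, C5 and C4 each bear one hydrogen. At the boron, B6-C1 breaks and B6-C3 forms in the same step. Within the ring, C3-C4 drops to a single bond and C5-C7 drops to a single bond; C1-C7 rises to a double bond and C4-C5 rises to a double bond. In the product, C3 is the saturated ring carbon and bears the boron and the difluoromethyl group on the one atom, while C1 now bears its hydrogen as an alkene carbon. Both barriers are electronic energies in the gas phase, counted from the reactant at its lowest located minimum, on geometries from B3LYP-D3(BJ)/def2-SVP. From M06-2X/def2-TZVP to ωB97M-V/def2-TZVP this step's barrier goes from 19.4 kcal/mol to 20.6 kcal/mol: by +1.2 kcal/mol. Eight of ten of the 61 steps of its class computed alike show a move between 0.0 kcal/mol and +1.3 kcal/mol, with a median of +0.7 kcal/mol: this step lies inside that span. In eight of ten or more of these steps the class's median, added to the barrier at M06-2X/def2-TZVP, gave the barrier at ωB97M-V/def2-TZVP to within 0.7 kcal/mol: on a next step of the class computed alike allow for that much. With nothing added this step's barriers at M06-2X/def2-TZVP and at ωB97M-V/def2-TZVP lie 1.2 kcal/mol apart; the sum with the median, 20.1 kcal/mol, is 0.5 kcal/mol off, within the allowance. None of the 61 steps counted is this step.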